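`C[C@H:7]1[CH:6]=[CH:5][CH2:1][N:8]=[N:2]1>>C/[CH:7]=[CH:6]\[CH:5]=[CH2:1].[N:8]#[N:2]`

`Clc1ccc([C@@H:7]2[CH:6]=[CH:5][CH2:1][N:8]=[N:2]2)cc1>>Clc1ccc(/[CH:7]=[CH:6]\[CH:5]=[CH2:1])cc1.[N:8]#[N:2]`

As drawn, from left to right, either reaction is a retro-Diels-Alder loss of dinitrogen from a 3,6-dihydropyridazine to a diene.

The single change between the two structures is the group on C7: a methyl group in the methyl member, a 4-chlorophenyl group in the 4-chlorophenyl member. In that group a benzene ring is bonded to C7 through one ring carbon, and chlorine stands on the ring carbon opposite. Each reactant holds a six-membered ring of four carbon atoms and two nitrogen atoms. Going round the ring in both members, C7 bears the changed group and one hydrogen and is bonded to N2 and C6; C6 is double-bonded to C5; C5 is bonded to the methylene carbon C1; C1 is bonded to N8; and N8 is double-bonded to N2. Two bonds break, C7-N2 and C1-N8, and the drawing shows no bond between atoms that were unconnected. C7-C6 rises to a double bond, C5-C1 rises to a double bond, C6-C5 drops to a single bond, and N8-N2 rises to a triple bond. The changed group therefore sits directly on an atom that loses a bond, C7. The products are dinitrogen, made of N8 and N2, and an open-chain diene that runs from C7 through C6 and C5 to C1 and keeps the changed group on C7.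

The geometries come from B3LYP-D3(BJ)/def2-SVP for both levels; two barriers that lie 1.0 kcal/mol or less apart count as too close to call; the numbers compared are electronic energies in the gas phase; for either member a barrier is the height above the reactant at its lowest located minimum.

The methyl member's barrier stands at 12.0 kcal/mol and the 4-chlorophenyl member's at 9.0 kcal/mol at B3LYP/def2-SVP; the 4-chlorophenyl member's is the lower by 3.0 kcal/mol.

At B3LYP-D3(BJ)/def2-SVP one finds a barrier of 11.9 kcal/mol for the methyl member and of 8.6 kcal/mol for the 4-chlorophenyl member, a gap of 3.3 kcal/mol with the 4-chlorophenyl member as the lower.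

Between B3LYP/def2-SVP and B3LYP-D3(BJ)/def2-SVP the two barriers move by -0.1 kcal/mol (the methyl member) and -0.4 kcal/mol (the 4-chlorophenyl member): the gap (the 4-chlorophenyl member's barrier less the methyl member's) goes from -3.0 kcal/mol to -3.3 kcal/mol and so moves by 0.3 kcal/mol.

With 315 pairs of 253 reactions of this class counted, a barrier's move has a median size of 0.4 kcal/mol, a gap's move one of 0.3 kcal/mol, and eight of ten gaps move by no more than 0.8 kcal/mol; of the 159 pairs whose gap is called at B3LYP/def2-SVP, the order at B3LYP-D3(BJ)/def2-SVP is the same in 128, the reverse in 1 and too close to call in 30; the count takes in this pair too.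

Should a further pair of this class come up, the gap at B3LYP/def2-SVP stands for the gap at B3LYP-D3(BJ)/def2-SVP, give or take 0.8 kcal/mol in eight cases of ten; the barriers themselves move somewhat further: 0.4 kcal/mol in the median against 0.3 kcal/mol, less than twice as far; how true either level is lies outside these numbers.

With 0.3 kcal/mol, the move of this pair's gap lies within the allowance of 0.8 kcal/mol; the order of the two holds, with the 4-chlorophenyl member the lower at B3LYP/def2-SVP as at B3LYP-D3(BJ)/def2-SVP.

How often such an estimate holds was counted on some computed cases of the class; for further cases it may hold less often.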